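`CC(=O)O[C:3]1=[CH:7][C@H:9](C)[O:6]1`

As drawn, both reactants are four-membered rings of C3, C7, C9 and O6, with a double bond between C3 and C7 and a methyl group on C9. One carries an acetoxy group on C3, `CC(=O)O[C:3]1=[CH:7][C@H:9](C)[O:6]1`; the other carries a (trimethylsilyl)methyl group in the same place, `C[C@H:9]1[CH:7]=[C:3](C[Si](C)(C)C)[O:6]1`. The atom attached to C3 is an oxygen in the first and a carbon bonded to silicon in the second. Nothing else differs.

The change therefore sits directly on a reacting atom. For the acetoxy member the step is `CC(=O)O[C:3]1=[CH:7][C@H:9](C)[O:6]1>>CC(=O)O[C:3](/[CH:7]=[CH:9]/C)=[O:6]`. In both members O6-C9 breaks, O6-C3 rises to a double bond, C7-C9 rises to a double bond, and C3-C7 drops to a single bond.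

What should this change do to the barrier? The forecaster reasoned that the acetoxy oxygen would leave C3 poorer in electrons and ease the flow of density out of O6 during the stretch of O6-C9. It reasoned that this member would end as an anhydride-type carbonyl, more stabilized than a ketone. The forecaster expected the (trimethylsilyl)methyl member to keep roughly the barrier of a plain alkyl group. The forecaster concluded that the acetoxy member should have the lower barrier, and it guessed the size of the gap as well.

The level is ωB97M-V/def2-TZVP//B3LYP-D3(BJ)/def2-SVP in the gas phase and the energies are given in electronic energy, unless something else is named; a barrier is counted from the reactant at its lowest located minimum. On the ordering, the blind forecast that the acetoxy member would have the lower barrier holds: the barrier in electronic energy above the reactant at its lowest located minimum at ωB97M-V/def2-TZVP//B3LYP-D3(BJ)/def2-SVP in the gas phase for the acetoxy member, 21.8 kcal/mol, is lower than that for the (trimethylsilyl)methyl member, 25.0 kcal/mol. The blind forecast of 3.0 kcal/mol for the gap by which the acetoxy member would lie below the other, both barriers taken in electronic energy above the reactant at its lowest located minimum at ωB97M-V/def2-TZVP//B3LYP-D3(BJ)/def2-SVP in the gas phase, came out 0.2 kcal/mol too small, which counts as a hit. Read from one member to the other, the barrier in electronic energy above the reactant at its lowest located minimum at ωB97M-V/def2-TZVP//B3LYP-D3(BJ)/def2-SVP in the gas phase of the acetoxy member lies 3.2 kcal/mol below that of the (trimethylsilyl)methyl member.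

Now the transition states. The bond to take up is O6-C9, the one bond that breaks. The bond orders are of Wiberg's kind, in the IAO basis, at B3LYP-D3(BJ)/def2-SVP. Across the two members, the two members are about the same in the O6-C9 distance and the share of its change in bond order that O6-C9 has made, all at the transition state. Where does each saddle point stand along the path? The transition state is central in both members.

Where does the step end? Both products are open chains, with a carbon-carbon double bond between C7 and C9 and a carbonyl at C3. The reaction energy in electronic energy between the separate, relaxed molecules of the two sides at ωB97M-V/def2-TZVP//B3LYP-D3(BJ)/def2-SVP in the gas phase for the (trimethylsilyl)methyl member, -24.9 kcal/mol, is higher than that for the acetoxy member, -31.8 kcal/mol.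

How far does the gap between the members hang on the choice of method? The barrier in electronic energy above the reactant at its lowest located minimum at B3LYP-D3(BJ)/def2-SVP in the gas phase for the acetoxy member, 19.2 kcal/mol, is lower than that for the (trimethylsilyl)methyl member, 22.3 kcal/mol.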